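`[CH:8]#[N+:6][S-:9].N#CC[C:7]1=[CH:5]CCCC1>>N#CC[C@:7]12CCCC[C@H:5]1[CH:8]=[N:6][S:9]2`

`[CH:8]#[N+:6][S-:9].CC(=O)O[C:7]1=[CH:5]CCCC1>>CC(=O)O[C@:7]12CCCC[C@H:5]1[CH:8]=[N:6][S:9]2`

The two reactions shown share their class: either one, taken from left to right as drawn, is a 1,3-dipolar cycloaddition of a nitrile sulfide to an alkene.

One group is all that separates the two reactions: it is a cyanomethyl group in the cyanomethyl member and an acetoxy group in the acetoxy member. The cyanomethyl group is attached through its methylene carbon, which carries the cyano group, and the acetoxy group through its ester oxygen. The left-hand side of each member has two molecules. One is the nitrile sulfide, a chain with C8 at one end, N6 in the middle and S9 at the other end; N6 carries a formal plus charge and S9 a formal minus charge. The other is a cyclohexene with its ring double bond between C5 and C7. The right-hand side of each member is one molecule with no formal charges. It has two rings, a five-membered ring fused to a six-membered ring. In both members, two bonds form: C8-C5 and S9-C7. C5-C7 drops to a single bond, and C8-N6, a triple bond on the left, is a double bond on the right. The changed group sits on C7 on both sides, directly on an atom whose bonds change: on the left at one end of the ring double bond, on the right at a ring-fusion carbon that also holds S9.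

Structures are not part of the comparison: reactants and products are those optimised at B3LYP-D3(BJ)/def2-SVP for both levels; the reaction energies compared are electronic ones, for the gas phase; a difference of 1.0 kcal/mol or less is too close to call; above that, the lower reaction energy is the more negative or less positive one; right-hand side less left-hand side, taken between the separate, relaxed molecules of the two sides: that is either member's reaction energy. The reaction energies at B3LYP/def2-SVP are -35.6 kcal/mol (the cyanomethyl member) and -35.1 kcal/mol (the acetoxy member), 0.5 kcal/mol from each other: no lower member is named. The cyanomethyl member's reaction energy at B3LYP-D3(BJ)/def2-SVP amounts to -46.1 kcal/mol, the acetoxy member's to -44.9 kcal/mol; the two differ by 1.2 kcal/mol, with the cyanomethyl member the lower. On paper, the acetoxy member's reaction forwards and the cyanomethyl member's backwards add up to an exchange, whose energy is the acetoxy member's reaction energy less the cyanomethyl member's. Putting B3LYP-D3(BJ)/def2-SVP in place of B3LYP/def2-SVP shifts the cyanomethyl member's reaction energy by -10.5 kcal/mol and the acetoxy member's by -9.8 kcal/mol: the difference goes from +0.5 kcal/mol to +1.2 kcal/mol, a change of 0.7 kcal/mol. For 1,143 counted pairs from 638 reactions of the class, the median shift of a reaction energy is 10.1 kcal/mol in size, the median change of a difference 0.8 kcal/mol; eight in ten differences change by 1.9 kcal/mol or less; ranking is possible at B3LYP/def2-SVP for 887 pairs: at B3LYP-D3(BJ)/def2-SVP the ranking comes out the same in 799, opposite in 6, too close to call in 82; this pair was itself counted for the class. If a pair is a new one of this class, carry the difference at B3LYP/def2-SVP over unchanged; eight times out of ten the difference at B3LYP-D3(BJ)/def2-SVP lies within 1.9 kcal/mol of that; in 799 of the 887 ranked pairs the lower member stays the same; a difference changes by 0.8 kcal/mol in the median, a reaction energy on its own shifts by 10.1 kcal/mol: at least twice as much; agreement between the two settings is counted; the accuracy of either level is a separate matter. The rule, applied to this pair, misses by 0.7 kcal/mol, within the 1.9 kcal/mol allowed; no ranking can be given at B3LYP/def2-SVP; at B3LYP-D3(BJ)/def2-SVP the cyanomethyl member is the lower.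

How often such an estimate holds was counted on some computed cases of the class; for further cases it may hold less often.

With the geometries unchanged, a better level, ωB97M-V/def2-TZVP, gives reaction energies of -52.8 kcal/mol for the cyanomethyl member and -52.3 kcal/mol for the acetoxy member.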